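`C[CH:7]1N[CH:4]([OH:6])[CH:5]1N`

A: The forecaster thought at once of a double shift over one carbon-carbon bond that stays. The forecaster pictured the oxygen and C7 each partly bonded to both carbons at once.

B: Before its reasoning, give me the drawn structures.

A: The reactant is `C[CH:7]1N[CH:4]([OH:6])[CH:5]1N`, a ring of four atoms made of C7, the nitrogen, C4 and C5. C4 bears the hydroxyl group, C5 the amino group, C7 the methyl group. The product is `C[CH:7]1N[CH:4]1[CH:5](N)[OH:6]`, with a ring of three atoms made of C7, the nitrogen and C4. C5 stands outside that ring and bears both the amino group and the hydroxyl group.

B: So four bonds change. C4-C7 forms and C5-O6 forms. C5-C7 breaks and C4-O6 breaks. The four reacting atoms make a ring of four at the saddle point.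

A: Yes. On the cost, the forecaster reasoned that two sigma bonds would be partly broken while their replacements were only partly made. It expected the amino lone pair on C5 and a bridging lone pair on the oxygen to soften that cost somewhat. Even so, it expected a barrier above that of ordinary ring openings.

B: And the position of the saddle point?

A: The forecaster reasoned that the balance of a double shift should keep the transition state central. For the lengths, it expected C5-C7 to be stretched but within bonding reach, and it expected C5-O6 to be the shorter of the two.

B: Then whose numbers do we have?

A: That has to be said in full.

The RGD1 data set reports no path followed from this saddle point at a DFT level; it assigned the saddle point to this reaction with a trained classifier. The saddle point and the energies are the set's: electronic energies at B3LYP-D3/TZVP in the gas phase, each side as the set optimised it. Ours, at B3LYP-D3(BJ)/def2-SVP on the set's geometries, are the bond orders (Wiberg, IAO basis) and the IAO charges.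

B: What does the geometry at the saddle point look like?

A: The calculation gives lengths of 1.91 Å for C4-C7 and 2.36 Å for C5-O6 and 2.57 Å for C5-C7 and 1.95 Å for C4-O6 at the transition state.

B: And the bond orders of the two forming bonds?

A: There, the bond order of C5-O6 at the transition state, 0.16, is smaller than that of C4-C7, 0.38. For the two breaking bonds, the bond order of C4-O6 at the transition state, 0.34, is larger than that of C5-C7, 0.18.

B: How far has each bond come?

A: On the forming pair: C4-C7 has made 39% of its change in bond order at the transition state, and C5-O6 has made 13% of its change in bond order. On the breaking pair: C5-C7 has made 82% of its change in bond order, and C4-O6 has made 68% of its change in bond order.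

B: What is the average?

A: Over all of them, the four forming and breaking bonds have made 51% of their change in bond order on average. The calculation also gives a synchronicity of 0.68 at the transition state.

B: Where does the charge sit?

A: The calculation puts -0.77 e on O6 at the transition state, next to 0.11 e on C4 and 0.10 e on C5.

B: Now the energies. How high is the climb?

A: The calculation gives a barrier above the reactant that comes to 77.0 kcal/mol. Between the two sides it gives a 5.4 kcal/mol reaction energy. For the way back it gives a reverse barrier above the product that comes to 71.6 kcal/mol.

B: Then the verdicts, item by item. The barrier?

A: On the barrier: the blind forecast of 54.0 kcal/mol for the barrier was 23.0 kcal/mol too low.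

B: The position?

A: On the position of the saddle point: the blind forecast that the transition state would be central holds: this is a central transition state.

B: And the two lengths?

A: On the forming carbon-oxygen bond: the blind forecast of 1.95 Å for C5-O6 at the transition state was 0.41 Å too short. On the breaking carbon-carbon bond: the forecast of 2.05 Å for C5-C7 was 0.52 Å too short.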